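How high is the barrier of this step, and what exactly does that number mean?

Good question, and we should begin with the drawing: `CC[N+:2](=[CH2:4])[O-:9].c1ccc(C[C:1]#[CH:8])nc1>>CC[N:2]1[CH2:4][C:1](Cc2ccccn2)=[CH:8][O:9]1`. On the left, N2 carries an ethyl group and a formal positive charge, C4 is a bare methylene end joined to N2 by a double bond, and O9 carries a formal negative charge. In the other molecule, C8 is the terminal alkyne carbon with only its hydrogen, while C1 bears a methylene linked to a pyridine ring. Two bonds form, C4-C1 and O9-C8, while C4-N2 drops to a single bond and C1-C8 drops from a triple to a double bond. The atoms C4, N2, O9, C8 and C1 close into a ring of five atoms.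

As drawn, from left to right, this step is a 1,3-dipolar cycloaddition of a nitrone to an alkyne.

Now, what might one guess from the structures alone? One would expect a price up front for bending the linear alkyne and the nitrone, paid back only as the new bonds form. The forecaster reasoned that the pyridylmethyl group would not conjugate with the triple bond. It judged that attack at the substituted carbon C1 would cost something extra. The forecaster also expected the compact nitrone end to help. For the overall energy change, the forecaster reasoned that alkynes were high in energy, so the closure should release more energy than an alkene partner would.

Next we need a convention, and here it is: unless something else is named, an energy here is an electronic energy at ωB97M-V/def2-TZVP on geometries from B3LYP-D3(BJ)/def2-SVP in the gas phase and a barrier is counted from the separated molecules. The climb to the saddle point comes out as a 13.4 kcal/mol barrier above the separated molecules, in electronic energy at ωB97M-V/def2-TZVP//B3LYP-D3(BJ)/def2-SVP in the gas phase.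

The blind forecast of 15.0 kcal/mol for the barrier in electronic energy above the separated molecules at ωB97M-V/def2-TZVP//B3LYP-D3(BJ)/def2-SVP in the gas phase proved 1.6 kcal/mol too high, which counts as a hit.

Does one saddle point carry only one number? Let us keep the structures fixed and swap the method.

Level after level on the same structures (the saddle point and the minima on both sides, from B3LYP-D3(BJ)/def2-SVP), the barrier in electronic energy above the separated molecules in the gas phase reads 7.5 kcal/mol at B3LYP-D3(BJ)/def2-SVP, 12.9 kcal/mol at B3LYP-D3(BJ)/def2-TZVP, 13.1 kcal/mol at ωB97X-D/6-311+G(d,p), 14.8 kcal/mol at ωB97X-D/def2-TZVP and 13.4 kcal/mol at ωB97M-V/def2-TZVP.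

Each entry can also be set against the method that produced the geometries. Take the pair with one functional: going from B3LYP-D3(BJ)/def2-SVP to B3LYP-D3(BJ)/def2-TZVP//B3LYP-D3(BJ)/def2-SVP, in electronic energy in the gas phase, raises the barrier, counted from the separated molecules, by 5.4 kcal/mol. Then comes the next comparison: going from B3LYP-D3(BJ)/def2-SVP to ωB97X-D/6-311+G(d,p)//B3LYP-D3(BJ)/def2-SVP, in electronic energy in the gas phase, raises the barrier, counted from the separated molecules, by 5.6 kcal/mol. The last one runs the same way: going from B3LYP-D3(BJ)/def2-SVP to ωB97X-D/def2-TZVP//B3LYP-D3(BJ)/def2-SVP, in electronic energy in the gas phase, raises the barrier, counted from the separated molecules, by 7.3 kcal/mol.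

Finally, where does the step lead?

The step has a reaction energy that comes to -41.7 kcal/mol between the minima at the two ends of the path, in electronic energy at B3LYP-D3(BJ)/def2-SVP in the gas phase. It shows a reaction energy that comes to -43.1 kcal/mol between the minima at the two ends of the path, in electronic energy at ωB97M-V/def2-TZVP//B3LYP-D3(BJ)/def2-SVP in the gas phase. It also has a reaction energy that comes to -49.7 kcal/mol between the separate, relaxed molecules of the two sides, in electronic energy at ωB97M-V/def2-TZVP//B3LYP-D3(BJ)/def2-SVP in the gas phase.

The blind forecast of -45.0 kcal/mol for the reaction energy in electronic energy between the separate, relaxed molecules of the two sides at ωB97M-V/def2-TZVP//B3LYP-D3(BJ)/def2-SVP in the gas phase proved 4.7 kcal/mol too high.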